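Drawn out, the ethyl member is `CC/[CH:5]=[N+:4](/C)[CH2-:2].FC(F)[C:1]#[CH:9]>>CC[C@H:5]1[N:4](C)[CH2:2][C:1](C(F)F)=[CH:9]1`, and the acetyl member is `C/[N+:4]([CH2-:2])=[CH:5]/[C:8](C)=O.FC(F)[C:1]#[CH:9]>>C[N:4]1[CH2:2][C:1](C(F)F)=[CH:9][C@H:5]1[C:8](C)=O`. What do the drawings settle before any calculation? In both, C2 is a bare methylene end and N4 carries a methyl group. On the other molecule, C1 bears the difluoromethyl group and C9 bears a hydrogen. Two bonds form, C5-C9 and C2-C1, in the same step. The product holds a five-membered ring. The two drawings differ in one place: the group on C5, ethyl in one member and acetyl in the other. Does that group sit away from the reacting atoms? It stands directly on C5, an atom that gains a bond.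

What should such a group do to the barrier? The forecaster reasoned that the difluoromethyl group would pull electron density out of the triple bond, so that the alkyne would act as the acceptor. It reasoned that a saturated ethyl group on C5 would leave the donor orbital of the nitrogen-bearing molecule high in energy. The forecaster argued that the acetyl carbonyl would draw negative charge onto oxygen and reduce the nucleophilic character at C5. The forecaster expected the ethyl member to have the lower barrier and guessed a size for the gap.

Unless the sentence names something else, read every energy as electronic energy at ωB97M-V/def2-TZVP on geometries from B3LYP-D3(BJ)/def2-SVP in the gas phase and every barrier as measured from the separated molecules. The blind forecast that the ethyl member would have the lower barrier holds: the barrier in electronic energy above the separated molecules at ωB97M-V/def2-TZVP//B3LYP-D3(BJ)/def2-SVP in the gas phase for the ethyl member, -3.2 kcal/mol, is lower than that for the acetyl member, 1.6 kcal/mol. On the size of the gap, the blind forecast of 4.0 kcal/mol for the gap by which the ethyl member would lie below the other, both barriers taken in electronic energy above the separated molecules at ωB97M-V/def2-TZVP//B3LYP-D3(BJ)/def2-SVP in the gas phase, came out 0.8 kcal/mol too small, which counts as a hit.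

What does exchanging the group on C5 do, counted from one member to the other? The barrier in electronic energy above the separated molecules at ωB97M-V/def2-TZVP//B3LYP-D3(BJ)/def2-SVP in the gas phase of the ethyl member lies 4.8 kcal/mol below that of the acetyl member.

That figure says nothing yet about the saddle points themselves, and for those a definition is needed. The bond orders are of Wiberg's kind, in the IAO basis, at B3LYP-D3(BJ)/def2-SVP. The bond to question at the outset is the one on the altered atom: has the group changed what happens at C5-C9? The two members are about the same in the share of its change in bond order that C5-C9 has made and the synchronicity, all at the transition state. Within each member, how do the two forming bonds stand against each other? At the transition state of the acetyl member, C2-C1 and C5-C9 are about equally far along, and at the transition state of the ethyl member, C5-C9 and C2-C1 are about equally far along.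

The methylene end still has to be checked, at the bond two atoms removed from the group across the nitrogen: the share of its change in bond order that C2-C1 has made at the transition state of the acetyl member, 23%, is larger than that at the transition state of the ethyl member, 13%. And the forming bonds as a pair? The mean share of their change in bond order that the two forming bonds have made at the transition state of the acetyl member, 21%, is larger than that at the transition state of the ethyl member, 14%. Where on the path do these saddle points stand? The transition state is early in both members.

Where does each step end? The reaction energy in electronic energy between the separate, relaxed molecules of the two sides at ωB97M-V/def2-TZVP//B3LYP-D3(BJ)/def2-SVP in the gas phase for the ethyl member, -91.8 kcal/mol, is lower than that for the acetyl member, -76.9 kcal/mol.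

One doubt remains: is the ordering of the two barriers tied to a single method? The barrier in electronic energy above the separated molecules at B3LYP-D3(BJ)/def2-SVP in the gas phase for the acetyl member, -1.7 kcal/mol, is higher than that for the ethyl member, -6.6 kcal/mol.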